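`CO[C@@:11]12[CH:4]=[CH:7][C@@H:9]([C:8](=O)[O:2]1)[CH:6]=[C:1]2C(F)(F)F`

How far along its path does the saddle point of the step below lie, and where does that place it among the steps of its class? A methoxy group sits on C11, and C11 also holds the ring oxygen O2, so this carbon bears two oxygens and no hydrogen. On C1, the neighbour of C11, sits a trifluoromethyl group, and C1 bears no hydrogen either. C9 bears one hydrogen and the carbonyl carbon C8. C8 in turn holds a carbonyl oxygen and O2, and these atoms form a cyclic ester link. C6, C7 and C4 each carry one hydrogen. The step as drawn, with its labels, is `CO[C@@:11]12[CH:4]=[CH:7][C@@H:9]([C:8](=O)[O:2]1)[CH:6]=[C:1]2C(F)(F)F>>CO[c:11]1[cH:4][cH:7][cH:9][cH:6][c:1]1C(F)(F)F.O=[C:8]=[O:2]`. The step drawn here, read from left to right, is a retro-Diels-Alder loss of carbon dioxide from the bicyclic adduct of a 2-pyrone and an alkyne.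

In the reactant C11 and C9 are the two bridgeheads, and three bridges join them: C4 and C7 with their double bond, C1 and C6 with theirs, and O2 and C8 with the carbonyl group. Two bonds break, C9-C8 and C11-O2, and these are the two bonds that tie the third bridge to the bridgeheads. That bridge leaves as one molecule, `O=[C:8]=[O:2]`, in which C8 keeps both of its oxygens. O2-C8, a single bond in the reactant, rises to a double bond. The other product is `CO[c:11]1[cH:4][cH:7][cH:9][cH:6][c:1]1C(F)(F)F`. Its six ring carbons are C11, C4, C7, C9, C6 and C1, the same six atoms, in the same sequence, that run around the reactant through the two carbon bridges. C9-C7, C9-C6, C4-C11 and C11-C1, each single in the reactant, gain double-bond character, and C7-C4 and C6-C1, each double in the reactant, end as bonds of the benzene ring. The substituents stay where they stand: the methoxy group remains on C11, the trifluoromethyl group remains on C1 and the hydrogen remains on C9, so the two groups are neighbours on the benzene ring.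

Energies are electronic, at B3LYP-D3(BJ)/def2-SVP in the gas phase, counted from the minimum at the reactant end of the path; how far a bond has come means the share made of its change in Wiberg bond order between the path's two ends. The step has a barrier of 7.0 kcal/mol and a reaction energy of -54.0 kcal/mol. At the saddle point C9-C8 measures 1.68 Å (bond order 0.73) and C11-O2 measures 1.91 Å (bond order 0.43). There the two breaking bonds have come 34% of their way on the mean; in its class, 372 steps computed alike, the median is 39% and eight of ten lie between 36% and 41%: this step lies under the lower end of that span. These steps split at their median reaction energy, -53.4 kcal/mol: the more downhill half has its saddle points at a median of 39%, the other half at 39%: within a point of each other: in this class the two halves do not part; this step is of the more downhill half. Beside two other classes computed alike, from the most downhill on, each with its median reaction energy and the median of how far the bonds have come at its saddle points: this step's class, 372 steps: -53.4 kcal/mol, 39%; a transfer of two hydrogens from formic acid to a carbonyl group, drawn as one step, 198 steps: -17.6 kcal/mol, 42%; a 1,3-dipolar cycloaddition of a nitrone to a carbonyl group, 35 steps: -6.6 kcal/mol, 47%. In 0 of every 100 steps of this step's class the bond that stands in C9-C8's place is further along at the saddle point than the one in C11-O2's, in 83 the other way round; in 17 the two are level or no call can be made; in this step C11-O2 is the further along. A next step of this step's class has 3 points to allow for around the class's median: eight of ten or more of its steps keep within that. On the same geometries the more reliable ωB97M-V/def2-TZVP gives this step a barrier of 11.0 kcal/mol and a reaction energy of -47.0 kcal/mol. At ωB97M-V/def2-TZVP the median reaction energy for this step's class would be about -48 kcal/mol in place of -53.4 kcal/mol.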